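Look at the drawing before you think about energies. Here is the reaction: `c1ccc(O/[CH:8]=[CH:7]/[CH:3]=[CH2:2])cc1.FC[CH:1]=[O:9]>>FC[C@H:1]1[CH2:2][CH:3]=[CH:7][C@@H:8](Oc2ccccc2)[O:9]1`. What sits on the reacting atoms? C1 is the carbonyl carbon of the aldehyde `[O:9]=[CH:1]CF`, and it carries a fluoromethyl group. C8 is a terminus of the diene, and it carries a phenoxy group. In the partner reaction the diene is `[CH2:2]=[CH:3][CH:7]=[CH2:8]`, and hydrogen stands in place of the phenoxy group on C8. The one change you have to follow therefore sits directly on an atom that gains a bond. Which bonds must change? Two bonds form: C2-C1 and C8-O9. In the drawn product, C3-C7 rises to a double bond, while C2-C3, C7-C8 and C1-O9 each drop to a single bond.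

What would you expect from the structures alone? The forecaster pictured the diene handing electron density to the carbonyl. It reasoned that the phenoxy oxygen would push that density toward C2. The carbon-carbon bond should then run ahead, with positive character building at C8. The forecaster thought that the phenoxy oxygen would ease that charge by conjugation. It argued that a carbon bearing two oxygens would also help at the transition state. The forecaster concluded that the phenoxy member would have the lower barrier, and it guessed the size of the gap as well.

Here the level is ωB97M-V/def2-TZVP//B3LYP-D3(BJ)/def2-SVP in the gas phase, energies are told in electronic energy and a barrier is measured from the separated molecules, save where something else is named. The blind forecast that the phenoxy member would have the lower barrier holds: the barrier in electronic energy above the separated molecules at ωB97M-V/def2-TZVP//B3LYP-D3(BJ)/def2-SVP in the gas phase for the hydrogen member, 22.3 kcal/mol, is higher than that for the phenoxy member, 13.9 kcal/mol. On the size of the gap, the blind forecast of 3.0 kcal/mol for the gap by which the phenoxy member would lie below the other, both barriers taken in electronic energy above the separated molecules at ωB97M-V/def2-TZVP//B3LYP-D3(BJ)/def2-SVP in the gas phase, came out 5.4 kcal/mol too small. In the calculation, the barrier in electronic energy above the separated molecules at ωB97M-V/def2-TZVP//B3LYP-D3(BJ)/def2-SVP in the gas phase of the phenoxy member lies 8.4 kcal/mol below that of the hydrogen member.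

Now you can open up each transition state. Both are endo, and in both the reacting atoms form a ring of six atoms. You need one definition here: by bond order is meant the Wiberg bond order in the IAO basis, at B3LYP-D3(BJ)/def2-SVP. Begin with the bond at the carbon that was changed, C8-O9. How far has it come? The share of its change in bond order that C8-O9 has made at the transition state of the phenoxy member, 21%, is smaller than that at the transition state of the hydrogen member, 35%. Then take C2-C1 and the mean of the two forming bonds. The two members are about the same in the mean share of their change in bond order that the two forming bonds have made and the share of its change in bond order that C2-C1 has made, all at the transition state. Look at the phenoxy member on its own: at the transition state of the phenoxy member, C8-O9 is less advanced than C2-C1. How evenly do the two forming bonds change? The synchronicity at the transition state of the phenoxy member, 0.58, is smaller than that at the transition state of the hydrogen member, 0.86.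

Where does the step end? The reaction energy in electronic energy between the separate, relaxed molecules of the two sides at ωB97M-V/def2-TZVP//B3LYP-D3(BJ)/def2-SVP in the gas phase for the phenoxy member, -35.4 kcal/mol, is lower than that for the hydrogen member, -29.8 kcal/mol. For a second look at the barriers, the barrier in electronic energy above the separated molecules at B3LYP-D3(BJ)/def2-SVP in the gas phase for the hydrogen member, 16.4 kcal/mol, is higher than that for the phenoxy member, 7.5 kcal/mol.

Does the share of change made by C8-O9 go along with the barrier here?

In this pair the lower barrier in electronic energy above the separated molecules at ωB97M-V/def2-TZVP//B3LYP-D3(BJ)/def2-SVP in the gas phase goes with the smaller share of its change in bond order that C8-O9 has made at the transition state.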